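The methoxycarbonyl member: `COC(=O)[CH:5]=[N+:1]=[N-:2].c1ccc([C:9]#[CH:8])nc1>>COC(=O)[C@H:5]1[N:1]=[N:2][C:9](c2ccccn2)=[CH:8]1`. The acetyl member: `CC(=O)[CH:5]=[N+:1]=[N-:2].c1ccc([C:9]#[CH:8])nc1>>CC(=O)[C@H:5]1[N:1]=[N:2][C:9](c2ccccn2)=[CH:8]1`. Taken from left to right as drawn, each of the two reactions is a 1,3-dipolar cycloaddition of a diazo compound to an alkyne.

Both the methoxycarbonyl member and the acetyl member take the same alkyne on the left-hand side: a pyridine ring bearing the triple bond C8-C9 on the carbon next to its ring nitrogen, with C9 attached to the ring and C8 the terminal carbon, which carries hydrogen. The other molecule on the left-hand side of each member is a diazo compound: C5, carrying one hydrogen and the varied group, is doubly bonded to N1, and N1 is doubly bonded to N2, with a formal positive charge on N1 and a formal negative charge on N2. The right-hand side of each reaction is one molecule, holding a ring of five atoms that runs C5, N1, N2, C9, C8 and closes back to C5.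

The right-hand side has two bonds that the left-hand side lacks: C5-C8 and N2-C9. C5-N1, a double bond on the left, is a single bond on the right. C8-C9, a triple bond on the left, is a double bond on the right. N1 and N2 carry no formal charge on the right. No pair of atoms bonded on the left is parted on the right.

The one group that is changed is the group on C5: a methoxycarbonyl group in the methoxycarbonyl member, an acetyl group in the acetyl member. On the left-hand side it sits, through its carbonyl carbon, directly on C5, an atom whose bonds change. On the right-hand side it sits on that same atom, now a ring carbon between N1 and C8. The two groups differ further off, beyond the carbonyl carbon, where one holds a methoxy group and the other a methyl group.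

Neither the kind of energy nor the medium changes: each number is an electronic reaction energy in the gas phase; for both members the reaction energy is taken between the separate, relaxed molecules of the two sides, right-hand side less left-hand side; the structures of reactants and products were optimised once, at B3LYP-D3(BJ)/def2-SVP, and both levels use them; two reaction energies within 1.0 kcal/mol of each other are too close to call; otherwise the more negative one is named as the lower. At B3LYP-D3(BJ)/def2-SVP the methoxycarbonyl member shows a reaction energy of -49.8 kcal/mol, the acetyl member one of -51.0 kcal/mol: the acetyl member is lower in reaction energy by 1.2 kcal/mol. The reaction energies at ωB97M-V/def2-TZVP are -51.8 kcal/mol (the methoxycarbonyl member) and -53.0 kcal/mol (the acetyl member): a difference of 1.2 kcal/mol, and the acetyl member lies lower. Run the acetyl member's reaction forwards and the methoxycarbonyl member's backwards, on paper: the energy of that exchange is the acetyl member's reaction energy less the methoxycarbonyl member's. As the level changes, the methoxycarbonyl member's reaction energy shifts by -2.0 kcal/mol, the acetyl member's by -2.0 kcal/mol; the difference is -1.2 kcal/mol both times: unchanged to the tenth. In this class, where 566 pairs of 491 reactions are counted, 0.5 kcal/mol is the median size of a difference's change, 2.5 kcal/mol that of a reaction energy's shift; in eight pairs out of ten the change is 1.4 kcal/mol or less; 448 pairs can be ranked at B3LYP-D3(BJ)/def2-SVP, and at ωB97M-V/def2-TZVP the ranking is unchanged in 405, reversed in 11 and lost, as too close, in 32; the pairs counted for the class include this pair. Looking ahead to the next pair of this class, estimate the difference at ωB97M-V/def2-TZVP by the one at B3LYP-D3(BJ)/def2-SVP; eight times out of ten the two lie within 1.4 kcal/mol; in 405 of the 448 ranked pairs the lower member stays the same; a difference changes by 0.5 kcal/mol in the median, a reaction energy on its own shifts by 2.5 kcal/mol: at least twice as much; the accuracy of either level is not what these counts test. In this pair the difference is the same to the tenth at both settings, within the rule's 1.4 kcal/mol; and the acetyl member keeps the lower reaction energy from B3LYP-D3(BJ)/def2-SVP to ωB97M-V/def2-TZVP.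

How often such an estimate holds was counted on some computed cases of the class; for further cases it may hold less often.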